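`CC(=O)[CH:2]=[N+:3]=[N-:6].CC(=O)N[C:8](C)=[CH2:1]`

Two bonds have to be made, C2-C1 and N6-C8, and in the same step C2-N3 drops to a single bond and C1-C8 drops to a single bond. No bond is drawn as breaking outright. The whole change reads `CC(=O)[CH:2]=[N+:3]=[N-:6].CC(=O)N[C:8](C)=[CH2:1]>>CC(=O)N[C@:8]1(C)[N:6]=[N:3][C@H:2](C(C)=O)[CH2:1]1`.

One reactant, `CC(=O)[CH:2]=[N+:3]=[N-:6]`, is diazoacetone. Its C2 carries one hydrogen and an acetyl group and is joined by a double bond to N3, which bears a formal positive charge. N3 is joined by a double bond to the terminal N6, which bears a formal negative charge. The other reactant, `[CH2:1]=[C:8](C)NC(C)=O`, is an acetamide whose nitrogen carries an isopropenyl group. In that group, C1 is a methylene end with two hydrogens, and a double bond joins it to C8. C8 bears a methyl group and the amide nitrogen, and it has no hydrogen of its own.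

The product, `CC(=O)N[C@@:8]1(C)[CH2:1][C@@H:2](C(C)=O)[N:3]=[N:6]1`, holds a ring of five atoms, running from C1 through C2, N3, N6 and C8 back to C1. N3 and N6 are drawn with a double bond between them on both sides of the arrow, and in the product neither carries a formal charge. C1 is now the ring methylene, standing between C2 and C8. C2 keeps its hydrogen and its acetyl group and is the ring neighbour of N3. C8 keeps its methyl group and its amide nitrogen, which still holds its hydrogen and its acetyl group, and is the ring neighbour of N6. C2 and C8 are both stereocentres in the product, each drawn with a defined configuration. At the transition state the reacting atoms form a ring of five atoms, and the carbonyl of the acetyl group on C2 is s-trans to the C2-N3 bond.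

This reaction's class has a card, which rests on 55 reactions of our own computing; each is, as drawn, a 1,3-dipolar cycloaddition of a diazo compound to an alkene, and has a path that joins its two ends; all of them are computed here along the path that bonds the substituted carbon of the alkene to the nitrogen end of the dipole, pair a diazo compound with a 1,1-disubstituted alkene, and vary in the group on the diazo carbon and in the second group on the carbon that bears a methyl group. A barrier counts from the separated molecules; all energies are electronic, at ωB97M-V/def2-TZVP//B3LYP-D3(BJ)/def2-SVP in the gas phase. Eight of ten barriers of the card lie between 11.4 kcal/mol and 22.4 kcal/mol; the median is 16.9 kcal/mol. How far such an estimate carries, the members show: left out in turn and given the median of the others, they are missed by 3.8 kcal/mol on the mean; for 31% of them the estimate lies within two kcal/mol. Made without this reaction, the estimate is 16.7 kcal/mol. The barrier from the calculation itself is 19.1 kcal/mol. This barrier lies inside the span in which eight of ten of the card's barriers lie. The estimate came out 2.4 kcal/mol too low, a miss smaller than the card's mean error of 3.8 kcal/mol. At the saddle point, for C2-C1 eight of ten of the card's reactions have 2.11 Å to 2.24 Å, the card estimates 2.20 Å, and the calculation gives 2.17 Å; for N6-C8 eight of ten of the card's reactions have 2.21 Å to 2.47 Å, the card estimates 2.33 Å, and the calculation gives 2.28 Å. Judged by how far the bond changes have come, the transition state is early.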